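`CC(C)[C:1]1=[C:6](C)[CH2:2][C:5](=[O:3])[CH2:8]1`

An isopropyl group sits on C1 and a methyl group sits on C6, and these two carbons are joined by the ring double bond. C1 is also bonded to the methylene carbon C8, and C6 to the methylene carbon C2. Both methylene carbons are bonded to the carbonyl carbon C5, which carries O3. C2 and C8 bear hydrogens and no other group. The ketone is a five-membered ring.

What does the step do to these atoms? The step as drawn runs `CC(C)[C:1]1=[C:6](C)[CH2:2][C:5](=[O:3])[CH2:8]1>>CC(C)[C:1]([C:6](C)=[CH2:2])=[CH2:8].[C-:5]#[O+:3]`. As drawn, from left to right, this step is a cheletropic loss of carbon monoxide from a cyclic ketone to a diene. Two bonds break, C8-C5 and C2-C5. C5 leaves with O3 as carbon monoxide, and C5-O3 rises to a triple bond. C8-C1 and C6-C2 rise to double bonds, while C1-C6 drops to a single bond. C1 and C6 stay joined and keep their groups, and C8 and C2 become the methylene ends of the diene.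

What might one expect from these structures alone? The forecaster reasoned that nothing else would form, so the step should run in one stage through one transition state. It judged that electronic effects would hardly separate the two breaking bonds. It reasoned that the isopropyl group on C1 would press on C8 harder than the methyl group on C6 would press on C2, so C8-C5 should change before C2-C5. The forecaster reasoned that the loss of two carbon-carbon bonds would be only partly repaid by the new conjugation and the stronger carbon-oxygen bond. It expected the transition state to be central, with both bonds stretched and the diene partly formed. The forecaster inferred a figure for the barrier from a bare ring of this type.

The path can now be followed from its reactant end. Throughout, barriers are counted from the minimum at the reactant end of the path; unless something else is named they are given in electronic energy, in the gas phase, at B3LYP-D3(BJ)/def2-SVP. For the bonds, charges are IAO charges and bond orders are Wiberg bond orders in the IAO basis. Where do C8-C5 and C2-C5 stand near the start of the stretch in which the bonds change? At 1% of the stretch of the path in which the bonds change the electronic energy at B3LYP-D3(BJ)/def2-SVP in the gas phase is 19.5 kcal/mol above the minimum at the reactant end of the path, with C8-C5 at 1.58 Å (bond order 0.92), C2-C5 at 1.59 Å (0.91).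

Where is the transition state? The transition state lies at 52% of the stretch of the path in which the bonds change. At the saddle point the eye goes to C5 and its two ring bonds. At 52% of the stretch of the path in which the bonds change the electronic energy at B3LYP-D3(BJ)/def2-SVP in the gas phase is 56.4 kcal/mol above the minimum at the reactant end of the path, with C8-C5 at 2.10 Å (bond order 0.42), C2-C5 at 2.13 Å (0.40). How far have the bond changes come there? The blind forecast that the transition state would be central holds: judged by how far the bond changes have come, the transition state is central.

How high is that saddle point? The climb comes out as a 56.4 kcal/mol barrier in electronic energy above the minimum at the reactant end of the path at B3LYP-D3(BJ)/def2-SVP in the gas phase. Beside it stands a 58.6 kcal/mol barrier in electronic energy above the minimum at the reactant end of the path at ωB97M-V/def2-TZVP//B3LYP-D3(BJ)/def2-SVP in the gas phase. On the height of the barrier, the blind forecast of 46.0 kcal/mol for the barrier in electronic energy above the minimum at the reactant end of the path at B3LYP-D3(BJ)/def2-SVP in the gas phase lies 10.4 kcal/mol under the calculated value.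

Do C8-C5 and C2-C5 change one after the other, or does one of them wait for its partner? At the transition state, C2-C5 and C8-C5 are about equally far along. C8-C5 is half changed at 47% of the stretch of the path in which the bonds change, and C2-C5 is half changed at 46% of that stretch. For the sequence of the two breaking bonds, the blind forecast that C8-C5 would change before C2-C5 along the path does not hold: along the path C2-C5 and C8-C5 change together.

In how many stages does the whole change run? The forecast that the path would run in one stage holds: along the path the bonds change in one stage.

The next place to look is on the other side of the saddle point, at what is left of the two bonds that hold C5 in the ring. At 75% of the stretch of the path in which the bonds change the electronic energy at B3LYP-D3(BJ)/def2-SVP in the gas phase is 49.2 kcal/mol above the minimum at the reactant end of the path, with C8-C5 at 2.37 Å (bond order 0.16), C2-C5 at 2.39 Å (0.15). The point at 75% of that stretch is not the path's end: its energy stands 18.1 kcal/mol above the minimum at the product end of the path. The calculation gives a reaction energy of 31.1 kcal/mol in electronic energy between the minima at the two ends of the path at B3LYP-D3(BJ)/def2-SVP in the gas phase. With the geometries unchanged, a better level, ωB97M-V/def2-TZVP, gives this step a reaction energy of +26.2 kcal/mol.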